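I read the drawing: `c1cc([C:4]2=[CH:9][CH2:1][CH:6]=[CH:2][CH2:7]2)ccn1>>c1cc(-[c:4]2[cH:7][cH:2][cH:6][cH:1][cH:9]2)ccn1.[H][H]`. The pyridyl group sits on C4. C4 is bonded to C7, so the group stands next to a reacting carbon. C7 carries H7 and a second hydrogen. C1 carries H1 and a second hydrogen. The carbocycle has six ring atoms. C1 sits opposite C7 in that ring, with C4 and C9 on one side and C2 and C6 on the other. C4-C9 and C2-C6 are drawn double. No bond of the pyridine ring is among those that must change. I commit to the bond list: H7-C7 breaks, C1-H1 breaks, H7-H1 forms.

The step drawn here, read from left to right, is a loss of dihydrogen from a cyclohexa-1,4-diene to an arene.

I set out what a forecaster expected from these structures. The forecaster reasoned that two carbon-hydrogen bonds would have to be largely broken while the new bond was still weak; it mistook them for strong ones, though both are doubly allylic and weaker than ordinary carbon-hydrogen bonds. The forecaster expected the pyridyl group to lower the barrier only slightly. The forecaster reasoned that the hydrogen on the less substituted end would move a little ahead. It expected C1-H1 to change before H7-H1. The forecaster argued that H7-H1 would become significant only once both hydrogens had moved well toward one another. The forecaster expected the transition state near the middle of the path, since breaking and forming should balance there. It reasoned that the whole change should run in one continuous stage through one transition state.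

Now I go to the calculation. Unless something else is named, an energy here is an electronic energy at B3LYP-D3(BJ)/def2-SVP in the gas phase, and a barrier is counted from the minimum at the reactant end of the path. The bond orders are of Wiberg's kind, in the IAO basis.

I watch H7-H1, H7-C7 and C1-H1: at 1% of the stretch of the path in which the bonds change the electronic energy at B3LYP-D3(BJ)/def2-SVP in the gas phase is 20.9 kcal/mol above the minimum at the reactant end of the path, with H7-H1 at 1.63 Å (bond order 0.04), H7-C7 at 1.15 Å (0.87), C1-H1 at 1.15 Å (0.86).

How high is the top? The climb comes out as a 46.2 kcal/mol barrier in electronic energy above the minimum at the reactant end of the path at B3LYP-D3(BJ)/def2-SVP in the gas phase. Beside it stands a 49.4 kcal/mol barrier in electronic energy above the minimum at the reactant end of the path at ωB97M-V/def2-TZVP//B3LYP-D3(BJ)/def2-SVP in the gas phase. The blind forecast of 43.0 kcal/mol for the barrier in electronic energy above the minimum at the reactant end of the path at B3LYP-D3(BJ)/def2-SVP in the gas phase was 3.2 kcal/mol too low.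

Where does the transition state lie? The transition state lies at 35% of the stretch of the path in which the bonds change. The blind forecast that the transition state would be central holds: judged by how far the bond changes have come, the transition state is central.

Do C1-H1 and H7-C7 change together? Along the path C1-H1 and H7-C7 change together. C1-H1 and H7-C7 are about equally far along at the transition state.

I turn to H7-H1 now. The blind forecast that C1-H1 would change before H7-H1 along the path stays open: the calculation does not settle it. For the path as a whole, the forecast that the path would run in one stage holds: along the path the bonds change in one stage.

One more look at H7-H1, with H7-C7 and C1-H1 beside it: at 94% of the stretch of the path in which the bonds change the electronic energy at B3LYP-D3(BJ)/def2-SVP in the gas phase is 21.7 kcal/mol above the minimum at the reactant end of the path, with H7-H1 at 0.77 Å (bond order 0.93), H7-C7 at 2.08 Å (0.05), C1-H1 at 2.10 Å (0.05).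

At 94% of that stretch the path is not yet at its end: the energy there lies 24.3 kcal/mol above the minimum at the product end of the path. The step has a reaction energy of -2.6 kcal/mol in electronic energy between the minima at the two ends of the path at B3LYP-D3(BJ)/def2-SVP in the gas phase.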